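Every bond to be made or reduced in order is named by the atom labels of the reaction `C[CH:7]=[C:6]=O.Clc1ccccc1[CH:4]=[O:2]>>C[C@@H:7]1[C:6](=O)[O:2][C@@H:4]1c1ccccc1Cl`. As drawn, from left to right, this step is a [2+2] cycloaddition of a ketene with a carbonyl compound to a beta-lactone. Two bonds have to be made, C7-C4 and C6-O2, and none breaks outright: C7-C6 drops to a single bond, and C4-O2 drops to a single bond. Each of the two new bonds joins an atom of the ketene to an atom of the aldehyde. The ketene is methylketene, `C[CH:7]=[C:6]=O`. Its C7 carries a methyl group and one hydrogen and is double-bonded to C6; C6 carries no hydrogen and has a second double bond, to an oxygen atom that bears no label. The carbonyl compound is ortho-chlorobenzaldehyde, `[O:2]=[CH:4]c1ccccc1Cl`. Its C4 carries one hydrogen and a benzene ring and is double-bonded to O2; the chlorine atom stands on the ring carbon next to the one bonded to C4. The labels pair C7 with C4, carbon to carbon, and C6 with O2, carbon to oxygen. The unlabelled oxygen on C6 takes part in neither new bond and stays double-bonded to C6. Every atom of the two molecules reappears in the single product, `C[C@@H:7]1[C:6](=O)[O:2][C@@H:4]1c1ccccc1Cl`. What is new in it is a four-membered ring of C7, C6, O2 and C4, a cyclic ester in which C6 bears both the ring oxygen O2 and the carbonyl oxygen. C7 bears the methyl group and C4 the chlorophenyl group, and each of these two ring carbons is a stereocentre, drawn with a defined configuration. B3LYP-D3(BJ)/def2-SVP for energies, geometries and harmonic frequencies alike, ideal gases at 298.15 K and 1 atm each; in this class two molecules meet at the saddle point, and barriers count from the separated molecules. Added here are the changes in zero-point energy and thermal enthalpy and the entropy term, which is minus the temperature times the change in entropy. The barrier goes from 17.1 kcal/mol in electronic energy to 30.6 kcal/mol in free energy: by +13.5 kcal/mol. By itself the entropy term is +12.9 kcal/mol: two molecules that moved freely are one unit at the saddle point, and that motion is now vibration. 380 reactions counted for the class: a median correction of +14.2 kcal/mol, four in five between +13.6 kcal/mol and +15.1 kcal/mol; here it lies under that range. Among these reactions a correction of +14.2 kcal/mol brought the electronic barrier to the one in free energy, within a margin of 0.9 kcal/mol, in at least four cases in five. Here: 31.3 kcal/mol by the sum, 30.6 kcal/mol by the calculation: 0.7 kcal/mol apart, inside the margin; the margin is the longer of that range's two sides from the median, so a reaction beyond the end nearer the median can still lie inside it.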